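`O=C1CC[N+:2](=[CH2:1])[N-:6]1.CC[C:4]#[C:8]C>>CC[C:4]1=[C:8](C)[CH2:1][N:2]2CCC(=O)[N:6]21`

`O=C1CC[N+:2](=[CH2:1])[N-:6]1.C[C:8]#[C:4]CO>>C[C:8]1=[C:4](CO)[N:6]2C(=O)CC[N:2]2[CH2:1]1`

Read from left to right, both reactions drawn here are of one class: each is a 1,3-dipolar cycloaddition of an azomethine imine to an alkyne.

The single change between the two structures is the group on C4 of the alkyne: an ethyl group in the ethyl member, a hydroxymethyl group in the hydroxymethyl member. That group stands directly on an atom that gains a bond, and none of its own atoms takes part in the bonds that change. Everything else is common to both members. The azomethine imine is built on a five-membered ring that holds a carbonyl group and two adjacent nitrogen atoms. Within it, N6 is bonded to the carbonyl carbon and bears the formal negative charge, while N2 bears the formal positive charge and is double-bonded to C1, an exocyclic methylene carbon. In the alkyne, a triple bond joins C4 to C8, and C8 bears a methyl group. Two bonds form, C1-C8 and N6-C4, and none of the drawn bonds breaks. C1-N2 drops to a single bond, and C8-C4 is drawn as a double bond in the products. Each product is a bicycle of two five-membered rings that share a nitrogen-nitrogen bond. The new ring contains C1, N2, N6, C4 and C8, with the methyl group still on C8 and the varied group still on C4.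

Which barrier is the lower is said only for gaps over 1.0 kcal/mol; each structure is the one optimised at B3LYP-D3(BJ)/def2-SVP, whatever the level of its energy; the two barriers have the same kind of zero: the separated molecules; the kind of energy and the medium stay the same throughout: electronic energy, in the gas phase. At M06-2X/def2-TZVP, the ethyl member has a barrier of 12.7 kcal/mol and the hydroxymethyl member one of 7.8 kcal/mol: the hydroxymethyl member has the lower barrier, by 4.9 kcal/mol. The ethyl member comes to a barrier of 11.3 kcal/mol at ωB97M-V/def2-TZVP, the hydroxymethyl member to one of 6.5 kcal/mol; the gap is 4.8 kcal/mol, and the lower barrier is the hydroxymethyl member's. Between M06-2X/def2-TZVP and ωB97M-V/def2-TZVP the two barriers move by -1.4 kcal/mol (the ethyl member) and -1.3 kcal/mol (the hydroxymethyl member); the gap between the two, counted as the hydroxymethyl member's barrier less the ethyl member's, changes from -4.9 kcal/mol to -4.8 kcal/mol, by 0.1 kcal/mol. Over 158 counted pairs, made of 167 reactions of this class, the median size of a barrier's move is 1.0 kcal/mol, that of a gap's move 0.2 kcal/mol; 0.3 kcal/mol or less is the move of eight gaps in ten; 119 of the pairs have a gap that is called at M06-2X/def2-TZVP: at ωB97M-V/def2-TZVP the order is kept in 119 of these, turned round in none and too close to call in none; this pair is among those counted. Where a further pair of the class comes in, the gap at ωB97M-V/def2-TZVP is usually found within 0.3 kcal/mol of the gap at M06-2X/def2-TZVP; a single barrier is another matter: its median move, 1.0 kcal/mol, is at least twice the gap's, 0.2 kcal/mol; what is counted is what the change of level does to a pair's gap, not the error of either level. For this pair the gap's move is 0.1 kcal/mol: within the 0.3 kcal/mol that covers eight cases of ten; the pair's order holds: the hydroxymethyl member has the lower barrier at M06-2X/def2-TZVP and at ωB97M-V/def2-TZVP.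

How often such an estimate holds was counted on some computed cases of the class; for further cases it may hold less often.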